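Let us begin with what the forecaster could see: the drawn structures, the bonds that change, and what it was asked. It could see no number of the calculation. Here is the step as it was given, `O=C1C(CC=C)(CC=C)[C@H]([N:3](CCC[CH2:9][Br:7])Cc2ccccc2)CO1>>c1cc(C[N+:3]2([C@@H]3COC(C3(CC=C)CC=C)=O)[CH2:9]CCC2)ccc1.[Br-:7]`. As drawn, the step is a cyclisation in which an amine expels bromide from its own chain. On the drawing, N3 carries a benzyl group, a ring carbon and a four-carbon chain that ends in C9 with Br7 on it. N3-C9 forms and C9-Br7 breaks. The product holds a new five-membered ring with a formal positive charge in it, and bromide stands apart as the anion.

Now the forecast. The forecaster reasoned that two neutral groups would become a cation and an anion in the gas phase. It thought that only electrostatic attraction between the leaving bromide and the new ammonium centre would stabilise them. It argued that this charge separation should push the barrier up and should make the transition state late. The forecaster judged that a good leaving group and a primary carbon should help. It expected the four-carbon tether to cost little entropy. It also expected a bent attack angle, the groups on nitrogen and a slightly withdrawing lactone to offset part of the gain from proximity. It guessed one value for the barrier from these arguments. It expected the carbon-bromine bond to be substantially stretched at the transition state. It expected the forming nitrogen-carbon bond to be fairly advanced, and it reasoned that ring geometry and the groups on nitrogen should keep that bond slightly long.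

Now to the calculation. OrbMol v2 (a neural network potential) yielded both geometries and energies. Barriers count from the path's first minimum, in gas-phase free energy (low modes treated after Grimme, 298 K, 1 atm).

How high is the step? The calculation arrives at a barrier of 31.6 kcal/mol. The blind forecast of 24.0 kcal/mol for the barrier turned out 7.6 kcal/mol too low. The overall balance comes out as a 12.9 kcal/mol reaction energy, from one end of the path to the other, the products staying together as an ion pair. A single initial conformer stands behind the barrier.

We turn to the breaking bond, C9-Br7. The reactant has C9-Br7 of length 1.95 Å at the path's start. The saddle point shows C9-Br7 at 2.55 Å at the saddle point. The guess of 2.60 Å for C9-Br7 turned out 0.05 Å too long. Bond orders are Wiberg's, taken from GFN2-xTB. That same saddle point has C9-Br7 with a bond order of 0.52 in the transition state.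

Now the forming bond, N3-C9. In the product we have an N3-C9 separation of 1.54 Å at the end of the path. At the transition state we find N3-C9 with a bond order of 0.34 in the transition state and an N3-C9 distance of 2.01 Å at the saddle. The forecast of 2.08 Å for N3-C9 came out 0.07 Å too long. The potential was trained to match ωB97M-V with def2-TZVPD. The uphill reaction energy belongs to the gas phase. A polar solvent stabilises the ammonium and bromide ions, and there such a ring closure runs downhill.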